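`FC(F)(F)[C:5]1=[CH:9][C@@H:1](F)[O:2]1>>FC(F)(F)[C:5](/[CH:9]=[CH:1]/F)=[O:2]`

`CC[C@H:1]1[CH:9]=[C:5](C(F)(F)F)[O:2]1>>CC/[CH:1]=[CH:9]/[C:5](C(F)(F)F)=[O:2]`

As drawn, from left to right, either reaction is a four-electron ring opening of a 2H-oxete.

Both reactions start from the same four-membered ring, which runs from O2 through C5, C9 and C1 back to O2. The oxygen O2 links C5 to C1, C5 and C9 share the ring's one double bond, and C1 is the saturated ring carbon. In both molecules C5 bears a trifluoromethyl group, C9 bears one hydrogen, and C1 bears one hydrogen and the substituent that tells the members apart. As drawn, one bond breaks, O2-C1, and this opens the ring; no bond forms between atoms that were unbonded. The other ring bonds change their drawn order: O2-C5 rises to a double bond, C9-C1 rises to a double bond, and C5-C9 drops to a single bond. The one group that is changed is the substituent on C1: a fluorine atom in the fluoro member, an ethyl group in the ethyl member. It sits directly on a reacting atom, the carbon that loses its bond to O2. The products are open-chain trifluoromethyl ketones, with C5 as the carbonyl carbon: in the fluoro member the C9-C1 double bond ends in fluorine, in the ethyl member in the ethyl group.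

The barriers are told in electronic energy, in the gas phase; two barriers that lie 1.0 kcal/mol or less apart count as too close to call; a barrier means, for both members, the height above the reactant at its lowest located minimum; no structure is optimised anew for either level: the geometries are those of B3LYP-D3(BJ)/def2-SVP.

The fluoro member comes to a barrier of 17.7 kcal/mol at B3LYP-D3(BJ)/def2-SVP, the ethyl member to one of 22.4 kcal/mol; between the two lies a gap of 4.7 kcal/mol, the fluoro member being the lower.

The fluoro member's barrier stands at 20.5 kcal/mol and the ethyl member's at 25.1 kcal/mol at ωB97M-V/def2-TZVP; the gap is 4.6 kcal/mol, and the lower barrier is the fluoro member's.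

With the change of level the fluoro member's barrier moves by +2.8 kcal/mol and the ethyl member's by +2.7 kcal/mol; with its sign, as the ethyl member's barrier less the fluoro member's, the gap reads +4.7 kcal/mol and then +4.6 kcal/mol: a move of 0.1 kcal/mol.

Among 368 counted pairs that 264 reactions of the class form, the median size of a barrier's move is 3.5 kcal/mol, that of a gap's move 0.3 kcal/mol; 1.5 kcal/mol or less holds for eight of ten gaps; the order that is called at B3LYP-D3(BJ)/def2-SVP, in 296 pairs, stands at ωB97M-V/def2-TZVP in 279, is turned round in none and is too close to call in 17; the count holds this pair too.

With a further pair of the class in view, what the gap is at B3LYP-D3(BJ)/def2-SVP serves as the estimate at ωB97M-V/def2-TZVP, and 1.5 kcal/mol is what eight of ten keep within; the barriers themselves move at least twice as far: 3.5 kcal/mol in the median against 0.3 kcal/mol; these numbers are on the change of level alone, not on how true either level is.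

With 0.1 kcal/mol, the move of this pair's gap lies within the 1.5 kcal/mol that eight of ten keep; and the order stands: the lower barrier is the fluoro member's at B3LYP-D3(BJ)/def2-SVP and at ωB97M-V/def2-TZVP.

How often such an estimate holds was counted on some computed cases of the class; for further cases it may hold less often.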